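How high is the barrier when an aromatic ring swings past its neighbour about the bond that joins them? The drawing of each molecule sets out which atoms have to pass which.

The first molecule, case A, is `c1ccc(C(=O)/N=c2\s[cH:5][c:8]([n:1]2[CH2:3]C#C)-[c:7]2[cH:6]cc(C)c[c:4]2C)cc1`; its five-membered ring holds N1, sulfur and C5, and its axis C8-C7 runs from that ring to a benzene ring with methyl substituents. The second molecule, case B, is `O(C)c1c(N2CCN(CC2)C(=O)C[CH2:9][c:12]2c3c([nH:14][c:11]2-[c:10]2[c:15](ccc[cH:18]2)[Br:16])ccc(c3)C)cccc1`; here an indole, a five-membered ring fused to a benzene ring, sends its axis C11-C10 to a benzene ring that holds bromine. Both energies and geometries were taken from OrbMol v2, a neural network potential. Alike in the two drawings are the axis itself, a single bond from a carbon of a five-membered ring to a carbon of a benzene ring, and the nitrogen that stands beside the axis on the five-membered side. Each shows the passage of two joined aromatic rings through a common plane. Different are the groups on the flanking atoms, and these are read from the labels.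

Case A is taken first. Next to the axis of case A, N1 bears a methylene carbon, C5 bears a hydrogen, C4 bears a methyl group and C6 bears a hydrogen. The atoms to follow are H3 on the chain carbon and H6 on C6. At the transition state N1 of case A faces C6 and C5 faces C4. The angle between the two ring planes of case A goes from about 85° in the form it leaves to 5° at the saddle and to about 70° in the form it reaches. At the saddle point, where N1 of case A meets C6, H3···H6 is down to 1.82 Å. The scale is gas-phase electronic energy, from the starting minimum. The passage takes a climb of 13.8 kcal/mol to the saddle point for case A. A single starting conformer stands behind each barrier. The end of case A lies at 0.4 kcal/mol against the start, which counts as level. The potential was trained to match ωB97M-V with def2-TZVPD.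

Case B is taken next. Next to the axis of case B, N14 bears a hydrogen, C12 bears a methylene carbon, C18 bears a hydrogen and C15 bears a bromine. The atoms to follow are H9, H18, H14 and Br16. At the transition state C12 of case B faces C18 and N14 faces C15. The twist of one ring against the other of case B goes from about 55° in the form it leaves to 1° at the transition state and to about 60° in the form it reaches. At the transition state, where C12 of case B meets C18, H9···H18 is down to 1.83 Å. Where N14 of case B passes C15, H14···Br16 closes to 2.29 Å at the saddle. The calculation assigns a barrier of 8.2 kcal/mol for case B and 6.7 kcal/mol for the reverse step of case B. A single transition state was found for each molecule, and others may exist. The second minimum of case B sits 1.5 kcal/mol above the first. Case B passes over a barrier 5.6 kcal/mol lower than that of case A. Case A also carries a benzoyl group on an imine nitrogen outside its ring and an alkyne at the end of the chain on N1; case B carries an amide from its methylene carbon to a piperazine ring, which bears a methoxyphenyl group. The molecules differ in more than the groups next to the axis.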